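`[Pd+:5]<-1(<-[P:2](C)(c2c(cccc2)[P:6]1(C)C)C)[CH2:3][CH2:1]c1c(c(ccc1)S(=O)(Nc1cccc(n1)C)=O)C`

Pd5 keeps both P2 and P6 through this step, along with the benzene ring that links them, and the C3-C1 bond survives; the aryl ring on C1, with its neighbouring methyl, its sulfonamide and the methyl-bearing pyridine ring beyond, sits unchanged at the far end. We put the whole step on the board. `[Pd+:5]<-1(<-[P:2](C)(c2c(cccc2)[P:6]1(C)C)C)[CH2:3][CH2:1]c1c(c(ccc1)S(=O)(Nc1cccc(n1)C)=O)C>>[PdH+:5]<-1<-2(<-[P:2](C)(C)c3c([P:6]2(C)C)cccc3)<-[CH:1](c2cccc(S(Nc3cccc(C)n3)(=O)=O)c2C)=[CH2:3]1` The step is the loss of a beta hydrogen from a cationic palladium alkyl to the metal. In the starting complex Pd5 carries bis(dimethylphosphino)benzene, and the complex holds a single positive charge, and no counterion was included. OrbMol v2 (a neural network potential) gave the geometries and energies. In the drawing Pd5-H1 forms while C1-H1 breaks; C1 joins Pd5 as part of the bound alkene. At the start H1 and C1 are held by Pd5 in an agostic contact, which the drawing does not show.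

The forecaster saw the drawing, the type of step and a note on the start, and no number. It reasoned that H1 and C1, both touching an electron-poor cationic metal, left C1-H1 already stretched and Pd5-H1 already short, with little reorganisation remaining beyond H1 sliding onto the metal, and it therefore looked for a small barrier, the cost of finishing the cleavage of a weakened bond. It took the rigid, narrow chelate for a strong donor that enriched the metal and helped it push into the carbon-hydrogen antibonding orbital. It judged, however, that the new hydride would sit opposite P2, and that two strong donors facing each other would cost enough to leave the hydride alkene slightly uphill of the agostic alkyl. The benzylic position of C1 promised the new alkene some conjugation with the ring to offset part of that cost, although the ortho methyl twisted the ring, limited the gain and added crowding at the metal, while the remote sulfonamide counted for little. It settled on a mildly uphill step with a very small reverse barrier. From that it placed the saddle point late, with Pd5-H1 almost a full hydride bond and C1-H1 substantially broken.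

Now we turn to the calculation. OrbMol v2 aims to copy ωB97M-V/def2-TZVPD, and a small network trained at that level on similar steps corrected its electronic energies. Electronic energies include no zero-point energy, and a hydrogen moves in this step. The scale is gas-phase electronic energy, from the first minimum, if nothing else is said. We find an activation barrier of 2.0 kcal/mol in electronic energy. A single starting conformer underlies the barrier. On the barrier in electronic energy the forecaster said 4.5 kcal/mol, which is 2.5 kcal/mol too high. The second minimum sits 2.0 kcal/mol below the first in electronic energy, and for the end minus the start in electronic energy the forecast came to 2.0 kcal/mol, 4.0 kcal/mol too high. One barrier of the step, forward or back, is near the error of the method. We also read off a free energy barrier of 1.5 kcal/mol at 298 K and one atmosphere (low modes after Grimme). The correction enters the electronic energy only, and the thermal terms are the potential's own. In free energy at 298 K, end minus start is -2.4 kcal/mol.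

How far has the hydrogen travelled? C1-H1 is 1.22 Å before the step and 1.67 Å at the saddle point, and the guess for C1-H1 in the transition state, 1.50 Å, proved 0.17 Å too short. At the transition state Pd5-H1 is 1.59 Å, after the step 1.58 Å, and the forecast of 1.60 Å for Pd5-H1 at the transition state lay 0.01 Å too long. What happens to the carbon frame on the metal? Pd5-C1 goes from 2.32 Å before the step to 2.30 Å at the saddle, and Pd5-C3 is 2.05 Å before the step, 2.16 Å in the transition state and 2.31 Å after the step. C3-C1 passes from 1.49 Å before the step to 1.41 Å at the saddle and to 1.37 Å after the step. What does the chelate do meanwhile? Pd5-P6 is 2.33 Å before the step, 2.28 Å at the transition state and 2.23 Å after the step, and Pd5-P2 passes from 2.25 Å before the step to 2.31 Å in the transition state and to 2.34 Å after the step. The angle C3-Pd5-P2 is 99° before the step, 99° at the saddle point and 89° after the step. On Pd5, C3 lies opposite P6 at the start and the former H1 opposite P2 at the end; forms with the ligands rearranged were not computed. The remaining steps of the cycle were left out.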